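In `CC(C)(C)[C+]([CH:4]=[CH2:6])/[CH:2]=[CH:1]/C>>CC(C)(C)C1=[CH:2][C@@H:1](C)[CH2:6][CH+:4]1` the one bond to be made is C6-C1, and the bonds to be reduced are C6-C4 and C2-C1, each of which drops to a single bond. No bond breaks outright. The step drawn here, read from left to right, is a 4 pi electrocyclic ring closure of a pentadienyl cation.

What is the reactant? `[CH2:6]=[CH:4][C+](/[CH:2]=[CH:1]/C)C(C)(C)C` is an open-chain cation. Its five-carbon chain runs C6, C4, the unlabelled carbon, C2, C1, and the formal positive charge stands on the unlabelled carbon, in the middle of that chain. A tert-butyl group is attached to this carbon, which has no hydrogen. On one side of it lies the vinyl group, C4 and C6, joined by a double bond; on the other side lies the propenyl group, C2 and C1, also joined by a double bond, drawn trans.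

What does each reacting atom carry? C6 is a methylene end with two hydrogens. C1 is the other end, with one hydrogen and a methyl group. C4 and C2 each bear one hydrogen. The reactant has no stereocentre.

What is new in `C[C@@H:1]1[CH:2]=C(C(C)(C)C)[CH+:4][CH2:6]1`? The new C6-C1 bond closes a five-membered ring of the five chain carbons. C6 is now a ring methylene, and C1, bearing its hydrogen and its methyl group, is a stereocentre, drawn with one configuration. One double bond stands in the ring, between C2 and the carbon with the tert-butyl group, and the formal positive charge stands on C4, which keeps its one hydrogen.

The geometries come from B3LYP-D3(BJ)/def2-SVP; the barriers, electronic energies in the gas phase, count from the reactant at its lowest located minimum.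

-0.5 kcal/mol: by so much this step's barrier moves from B3LYP/def2-SVP, 10.4 kcal/mol, to B3LYP-D3(BJ)/def2-SVP, 9.9 kcal/mol.

The class's own record, 188 steps computed alike: a median move of -1.3 kcal/mol, eight of ten from -2.4 kcal/mol to -0.2 kcal/mol: this step lies inside that span.

What to allow for on a next step of this class computed alike: 1.1 kcal/mol around the barrier at B3LYP/def2-SVP with the class's median added, as in eight of ten or more of these steps.

On this step itself 10.4 kcal/mol with the median added gives 9.1 kcal/mol, 0.8 kcal/mol from the 9.9 kcal/mol at B3LYP-D3(BJ)/def2-SVP: within that allowance; with nothing added the two barriers lie 0.5 kcal/mol apart; this step is one of the 188 steps counted.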